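Which bonds change in this step, and what does its barrier come to in two kinds of calculation?

Start with what sits at the reacting atoms in the reaction as drawn: `COC(=O)[C:3](/[CH:9]=[CH:4]\[CH:7]=[CH2:1])=[O:2]>>COC(=O)[C:3]1=[CH:9][CH:4]=[CH:7][CH2:1][O:2]1`. As drawn, from left to right, this step is a 6 pi electrocyclic ring closure.

The reactant `[CH2:1]=[CH:7]/[CH:4]=[CH:9]\[C:3](=[O:2])C(=O)OC` is an open chain. At one end lies C3, a carbonyl carbon that holds O2 by a double bond. C3 has two other neighbours: C9, a member of the chain, and the carbonyl carbon of a methyl ester group. The ester group therefore sits directly on a reacting atom, and it is the one substituent in this step. From C3 the chain runs on to C9 and C4, which share a double bond, and then to C7 and C1, which share another. A single bond joins C4 and C7. C9, C4 and C7 each carry one hydrogen, and C1 is a methylene end with two. The double bond between C9 and C4 is drawn with C3 and C7 on the same side. O2, at one end of this row of three double bonds, and C1, at the other, are the two atoms that become bonded.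

C1-O2 forms, and this is the one new bond between atoms that were apart; no bond breaks. C3-O2 drops to a single bond, and so do C4-C9 and C1-C7. C9-C3 rises to a double bond, and C7-C4 rises to a double bond. What is new in the product `COC(=O)[C:3]1=[CH:9][CH:4]=[CH:7][CH2:1][O:2]1` is a six-membered ring of five carbon atoms and one oxygen atom: O2 is the ring oxygen, C1 is the ring methylene, and C3 still bears the ester group.

Geometries from B3LYP-D3(BJ)/def2-SVP; on them electronic energies in the gas phase, barriers from the reactant at its lowest located minimum. The barrier of this step: 19.8 kcal/mol at B3LYP-D3(BJ)/def2-SVP; 19.7 kcal/mol at B3LYP-D3(BJ)/def2-TZVP; the move, -0.1 kcal/mol. For that change the class's median is +0.6 kcal/mol over 171 steps computed alike; eight of ten lie between +0.1 kcal/mol and +1.0 kcal/mol; this step lies under the lower end of that span. A next step of this class computed alike: its barrier at B3LYP-D3(BJ)/def2-SVP plus the class's median, give or take 0.5 kcal/mol, is what to expect at B3LYP-D3(BJ)/def2-TZVP: it held in eight of ten or more of these steps. Tried on this step: 20.4 kcal/mol expected, 19.7 kcal/mol found at B3LYP-D3(BJ)/def2-TZVP: off by 0.7 kcal/mol, outside the allowance.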